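How high is the barrier when this cobalt hydride hands its hydrogen to the alkene it holds? The drawing gives the step: `[CoH:5]<-1(<-[CH:1](=[CH2:4]1)[C@@H](c1ccc(-c2ccc(F)cc2)cc1)n1ccnc1)(<-[C-:3]#[O+])(<-[P:6](c1ccccc1)(c1ccccc1)c1ccccc1)<-[C-]#[O+]>>[Co:5](<-[C-]#[O+])(<-[P:6](c1ccccc1)(c1ccccc1)c1ccccc1)([C@@H:1]([CH3:4])[C@H](n1ccnc1)c1ccc(-c2ccc(F)cc2)cc1)<-[C-:3]#[O+]`. The change drawn is an insertion of an alkene into a cobalt-hydrogen bond that gives the branched alkyl. Co5 holds H5 and, side-on, the alkene C1-C4, whose carbon C1 carries a further carbon bearing an imidazole ring and a fluorobiphenyl group, while C4 is the terminal carbon. The source of the energies and structures is a neural network potential, OrbMol v2; OrbMol v2 imitates ωB97M-V/def2-TZVPD, and a small network taught at that level on like steps corrected energies and geometries alike. In the end drawing Co5 is bonded to C1 alone among the alkene carbons, and C4 has become a methyl group. The ligands of Co5 at the start include triphenylphosphine and two carbon monoxide ligands.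

The forecaster saw the structures, the type of step, the method and a remark on the start, but no number. The forecaster read an electron-saturated hydride with the alkene out of line with the Co5-H5 bond, and it reasoned that the alkene had to turn toward H5 first, weakening back-donation from a metal already drained by carbon monoxide. It judged that triphenylphosphine beside H5 made the hydride richer in electrons, which helped the transfer, while its bulk crowded the turning alkene. It expected strain to grow along the path, as the insertion put a secondary alkyl bearing the aryl and imidazolyl carbon on the metal beside the phosphine. It still reasoned that cobalt hydride insertions were usually easy, the hydrogen moving readily through a cyclic arrangement, often with an agostic contact afterwards, and it settled on a modest barrier. It judged the electron-poor alkyl product mildly uphill, the new C4-H5 and metal-carbon bonds not fully repaying the lost hydride and alkene hold, with the agostic contact giving partial relief. From that it expected a moderately late saddle point, with Co5-H5 stretched only a little and C4-H5 still long.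

The calculation now answers the opening question. The zero is the starting minimum, in gas-phase electronic energy. The path takes a climb of 11.5 kcal/mol to the saddle point. The path started from one initial conformer. For the barrier the forecast came to 12.0 kcal/mol, 0.5 kcal/mol too high. The second minimum sits 1.0 kcal/mol below the first. The second minimum then faces a barrier that comes to 12.5 kcal/mol for the way back. The forecast of 5.0 kcal/mol for end minus start lay 6.0 kcal/mol too high.

The lengths give the shape of the step. C4-H5 forms while Co5-H5 and Co5-C4 turn into an agostic contact. At the end H5 and C4 are held by Co5 in an agostic contact that is not drawn. The hydrogen in transit comes first. C4-H5 passes from 1.68 Å at the top to 1.16 Å at the finish. The guess for C4-H5 in the transition structure, 1.62 Å, ended up 0.06 Å too short. At the top Co5-H5 comes to 1.48 Å; it is 1.47 Å at the outset and 1.75 Å at the finish. For Co5-H5 at the saddle the forecast came to 1.53 Å, 0.05 Å too long. Co5-C4 is 2.04 Å at the outset, 2.08 Å at the top and 2.20 Å at the finish. The carbon frame and the remaining metal contacts follow. C1-C4 is 1.40 Å at the outset, 1.41 Å at the top and 1.50 Å at the finish. By these lengths the saddle point lies earlier than the moderately late one that the forecaster expected. Co5-C1 passes from 2.04 Å at the top to 1.96 Å at the finish. Co5-C3 comes to 1.78 Å at the top, against 1.81 Å at the outset and 1.76 Å at the finish. The angle C1-Co5-H5 measures 86° at the top. The placing of the ligands completes the picture. At the start the alkene lies across the line from Co5 to H5, and at the transition state it is still partly turned. At the start P6 stands beside H5 on Co5, and at the end it still stands beside H5.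

Some remarks close this case. The complex was treated as a singlet throughout. Zero-point energy is left out of the electronic energies, and a hydrogen moves in this step. Forms with the ligands rearranged were not computed. No other reactive group of the molecule was tested. The other steps of the cycle were left out. Which carbon ends on cobalt was set by the drawing and not found by the calculation.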